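One group differs between the two alkynes. The bromo member is `C#CC(C)(C)Br`, with a bromine on the carbon that holds the two methyl groups, and the 3-chlorophenyl member is `C#CC(C)(C)c1cccc(Cl)c1`, with that aryl ring on the same carbon. Each meets the same partner, `CSO`, and the bromo reaction as drawn is `CC(C)(Br)[C:7]#[CH:1].C[S:3][OH:9]>>CC(C)(Br)[C:7](=[CH2:1])[S@@:3](C)=[O:9]`. Two bonds form, C1-H9 and C7-S3, and O9-H9 breaks: H9 passes from O9 to the terminal carbon C1, and S3 attaches to the inner alkyne carbon C7. The varied group stands on the neighbour of C7, one of the atoms that gains a bond. What does the exchange do to the barrier? And which bonds differ between the two transition states?

Start with the energies. Unless something else is named, an energy here is an electronic energy at ωB97M-V/def2-TZVP on geometries from B3LYP-D3(BJ)/def2-SVP in the gas phase and a barrier is counted from the separated molecules. In the calculation, from the 3-chlorophenyl member to the bromo member the barrier in electronic energy above the separated molecules at ωB97M-V/def2-TZVP//B3LYP-D3(BJ)/def2-SVP in the gas phase goes up by 1.1 kcal/mol, from 9.5 kcal/mol to 10.6 kcal/mol.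

Now the transition states, beginning at the atom next to the exchanged group. C7 is that atom, and the bond that forms there is C7-S3. By bond order is meant the Wiberg bond order in the IAO basis, at B3LYP-D3(BJ)/def2-SVP. How does C7-S3 compare between the members? The two members are about the same in the C7-S3 distance and the share of its change in bond order that C7-S3 has made, all at the transition state.

The hydrogen in transit is the next question. H9 stands between O9 and C1 at both saddle points. Where does it sit relative to C1? C1-H9 at the transition state of the bromo member, 1.52 Å, is longer than that bond at the transition state of the 3-chlorophenyl member, 1.46 Å. And relative to O9? O9-H9 at the transition state of the 3-chlorophenyl member, 1.15 Å, is longer than that bond at the transition state of the bromo member, 1.11 Å.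

How far have these two bonds come in bond order, within each member? C1-H9 has covered 37% of the way to its product bond order at the transition state of the 3-chlorophenyl member, and O9-H9 has covered 38% of the way to its product bond order. At the transition state of the 3-chlorophenyl member, O9-H9 and C1-H9 are about equally far along. C1-H9 has covered 32% of the way to its product bond order at the transition state of the bromo member, and O9-H9 has covered 33% of the way to its product bond order. O9-H9 and C1-H9 are about equally far along at the transition state of the bromo member.

Where does the sulfur bond stand among these in the bromo member? At the transition state of the bromo member, C7-S3 is further along than C1-H9, and C7-S3 is further along than O9-H9 at the transition state of the bromo member.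

Where does each step end? Both products carry the sulfur group on C7 and a methylene end at C1. As computed, the reaction energy in electronic energy between the separate, relaxed molecules of the two sides at ωB97M-V/def2-TZVP//B3LYP-D3(BJ)/def2-SVP in the gas phase for the 3-chlorophenyl member, -30.9 kcal/mol, and that for the bromo member, -30.7 kcal/mol, are about the same.

Does the C1-H9 distance at the transition state go along with the barrier here?

In this pair the lower barrier in electronic energy above the separated molecules at ωB97M-V/def2-TZVP//B3LYP-D3(BJ)/def2-SVP in the gas phase goes with the shorter C1-H9 distance at the transition state.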